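The fluoro member: `O=[S:5]1(=O)[CH2:9][CH:1]=[CH:6][C:7](F)=[CH:4][CH2:3]1>>O=[S:5]=O.F/[C:7](=[CH:6]/[CH:1]=[CH2:9])[CH:4]=[CH2:3]`. The 4-chlorophenyl member: `O=[S:5]1(=O)[CH2:9][CH:1]=[CH:6][C:7](c2ccc(Cl)cc2)=[CH:4][CH2:3]1>>O=[S:5]=O.Clc1ccc(/[C:7](=[CH:6]/[CH:1]=[CH2:9])[CH:4]=[CH2:3])cc1`. Taken from left to right as drawn, the one reaction is a cheletropic loss of sulfur dioxide from a 2,7-dihydrothiepine 1,1-dioxide to a hexa-1,3,5-triene whose middle double bond is cis along the chain and so is the other.

Same in both: the left-hand side is one molecule, a seven-membered ring of S5, C9, C1, C6, C7, C4 and C3, with two oxygens on S5, the methylene carbons C9 and C3 on either side of S5, and ring double bonds at C1-C6 and C7-C4. The right-hand side is two molecules: sulfur dioxide, holding S5 and its oxygens, and an open chain of six carbons running C9, C1, C6, C7, C4, C3. Bonds gone: C9-S5 and C3-S5 break, so the ring is open. The double bonds of the carbon skeleton are paired differently on the right. C9-C1, C6-C7 and C4-C3 each rise to a double bond. C1-C6 and C7-C4 each drop to a single bond.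

The one change from member to member is the group on C7: a fluorine atom in the fluoro member, a 4-chlorophenyl ring in the 4-chlorophenyl member, joined through one of its ring carbons. That puts the group right on an atom whose bonds change: on the left C7 is double-bonded to C4, on the right to C6, as one end of the middle double bond of the chain. Counted from the bonds that break, C7 stands two bonds from C3 and three from C9, so the group is off the carbons bonded to S5.

Only the medium changes; the reaction energies stay electronic and at B3LYP-D3(BJ)/def2-SVP; a difference of 1.0 kcal/mol or less is too close to call; above that, the lower reaction energy is the more negative or less positive one; either member's reaction energy is a difference between the separate, relaxed molecules of the two sides: right-hand side less left-hand side; the same structures, those optimised in the gas phase, are used in both media. The fluoro member has a reaction energy of 9.4 kcal/mol in the gas phase, the 4-chlorophenyl member one of 13.7 kcal/mol; the difference comes to 4.3 kcal/mol, and the lower value belongs to the fluoro member. For the reaction energy in a conductor-like polarizable continuum model of acetonitrile the calculation returns 12.4 kcal/mol for the fluoro member and 16.8 kcal/mol for the 4-chlorophenyl member; the fluoro member's reaction energy is the lower of the two, by 4.4 kcal/mol. The difference, the 4-chlorophenyl member's reaction energy less the fluoro member's, is itself a reaction energy: that of a formal exchange, the 4-chlorophenyl member's reaction run forwards and the fluoro member's run backwards. Putting the conductor-like model of acetonitrile in place of the gas phase shifts the fluoro member's reaction energy by +3.0 kcal/mol and the 4-chlorophenyl member's by +3.1 kcal/mol; the difference between the two changes by 0.1 kcal/mol, from +4.3 kcal/mol to +4.4 kcal/mol. From 92 reactions of this class 128 pairs were formed and counted: this change of medium shifts a reaction energy by 3.0 kcal/mol and the difference within a pair by 0.4 kcal/mol, median sizes; in eight pairs out of ten the difference changes by at most 0.7 kcal/mol; for the 82 pairs that can be ranked in the gas phase, the ranking in the conductor-like model of acetonitrile is the same in 70, reversed in none and too close to call in 12; this pair is part of that count. In the case of one more pair from this class, take the difference as it stands in the gas phase and use that value in the conductor-like model of acetonitrile: eight pairs out of ten stay within 0.7 kcal/mol; the lower member stays the lower in 70 of 82 pairs that can be ranked; the 0.4 kcal/mol of a difference compares with 3.0 kcal/mol for a reaction energy on its own: at least double; the counts compare one setting with the other and give no verdict on the continuum model. For this pair the rule is off by 0.1 kcal/mol, a miss within the 0.7 kcal/mol that covers eight pairs in ten; in the gas phase as in the conductor-like model of acetonitrile, the lower reaction energy belongs to the fluoro member.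

How often such an estimate holds was counted on some computed cases of the class; for further cases it may hold less often.

The gas-phase reaction energies are better taken from ωB97M-V/def2-TZVP, which on the same geometries gives +18.2 kcal/mol for the fluoro member and +21.5 kcal/mol for the 4-chlorophenyl member.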